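`CC(C)c1ccc[c:6](-[c:2]2[n:1][o:9][c:4](=O)[o:8]2)c1`

An aryl group sits on C2 and a carbonyl oxygen sits on C4 in the reaction as drawn: `CC(C)c1ccc[c:6](-[c:2]2[n:1][o:9][c:4](=O)[o:8]2)c1>>CC(C)c1ccc[c:6]([N:1]=[C:2]=[O:8])c1.O=[C:4]=[O:9]`. As drawn, from left to right, this step is a loss of carbon dioxide from a dioxazolone to an isocyanate (the Lossen type). The reactant is built from two rings joined by the C6-C2 bond. One is a benzene ring, and C6 is the ring carbon that carries the heterocycle. Both ring positions next to C6 carry hydrogen, and the position one further round carries an isopropyl group, so that group stands meta to C6 and is bonded to none of the reacting atoms. The other ring has five members: C2, N1, O9, C4 and O8, in that order round the ring. C2 carries the aryl group and is bonded to N1 and O8. N1 has just its two ring neighbours, C2 and O9, and carries no substituent. C4 lies between the two ring oxygens, O9 and O8, and holds the carbonyl oxygen outside the ring. No atom in the molecule carries a formal charge. Three bonds break in this step: C6-C2, N1-O9 and C4-O8. One new bond forms, C6-N1, so the aryl group ends up on nitrogen in place of carbon. C2-O8 rises to a double bond, and O9-C4 rises to a double bond. C6 now bears N1, and N1 and O8 flank C2 in the new isocyanate group. C4 leaves with O9 and its carbonyl oxygen as carbon dioxide. The geometries come from B3LYP-D3(BJ)/def2-SVP; the barriers, electronic energies in the gas phase, count from the reactant at its lowest located minimum. -0.3 kcal/mol: by so much this step's barrier moves from B3LYP/def2-SVP, 42.5 kcal/mol, to B3LYP-D3(BJ)/def2-SVP, 42.2 kcal/mol. Eight of ten of the 132 steps of its class computed alike show a move between -0.5 kcal/mol and -0.1 kcal/mol, with a median of -0.3 kcal/mol: this step lies inside that span. In eight of ten or more of these steps the class's median, added to the barrier at B3LYP/def2-SVP, gave the barrier at B3LYP-D3(BJ)/def2-SVP to within 0.2 kcal/mol: on a next step of the class computed alike allow for that much. Held against this step: the sum, 42.2 kcal/mol, lies 0.0 kcal/mol from the barrier at B3LYP-D3(BJ)/def2-SVP, 42.2 kcal/mol: inside the allowance.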